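The forecaster thought first of the bending that each molecule in the drawing would have to undergo. The drawing in question is `FC(F)(F)c1cccc([C:6]#[N+:3][O-:1])c1.C[C:8]#[CH:9]>>C[c:8]1[c:6](-c2cccc(C(F)(F)F)c2)[n:3][o:1][cH:9]1`. The step drawn here, read from left to right, is a 1,3-dipolar cycloaddition of a nitrile oxide to an alkyne. Partner A is `[O-:1][N+:3]#[C:6]c1cccc(C(F)(F)F)c1`, which bears O1, N3 and C6, and partner B is `[CH:9]#[C:8]C`, which bears C8 and C9. C6 carries a phenyl ring with a trifluoromethyl group in the meta position, C8 carries a methyl group, and C9 carries a hydrogen. Two bonds form, C6-C8 and O1-C9, and the five atoms C6, N3, O1, C9 and C8 end up in one ring, the product `Cc1conc1-c1cccc(C(F)(F)F)c1`.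

The forecaster reasoned that the linear partner A must bend and that partner B must bend too. It expected some distortion energy to be the price of this. It expected the methyl group to activate partner B slightly. It assumed that part of the loss of entropy would already be paid in the complex, and it guessed a free-energy barrier above the complex of the two partners from these considerations.

For the bond lengths the forecaster argued from the two ends of each partner. It reasoned that C6 would be the electrophilic end of partner A and O1 the nucleophilic end. It thought that the methyl group would make C8 the more electron-rich end of partner B (probably a mistake, as a methyl group usually makes the far carbon, here C9, the richer end), and from that premise it reasoned that bonding of C6 to C8 should be favoured and advanced. O1 would approach the terminal carbon C9. The forecaster argued that the trifluoromethyl group would lower the orbitals of partner A and make C6 more electrophilic. That effect should shorten C6-C8 at the transition state. The forecaster concluded that C6-C8 should be the shorter of the two forming bonds, and it guessed a length for each. The forecaster expected both forming bonds to be still long compared with the product, and it judged that the transition state would be early.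

The calculation comes next, one item after the other. The path runs in one stage. At the saddle point the optimised structure has C6-C8 at 2.25 Å at the transition state. The forecast of 2.20 Å for C6-C8 is 0.05 Å shorter than the calculated value and counts as a hit. The oxygen-carbon contact stands at O1-C9 at 2.27 Å. The forecast of 2.40 Å for O1-C9 is 0.13 Å longer than the calculated value and counts as a hit. The finished ring has C6-C8 at 1.44 Å at the product end of the path and O1-C9 at 1.34 Å.

The next question concerns the bonding at the saddle point. The bond orders are of Wiberg's kind, in the IAO basis and the charges are IAO charges, at B3LYP-D3(BJ)/def2-SVP. On that scale the structure has C6-C8 with a bond order of 0.26 at the transition state and O1-C9 with a bond order of 0.23. Inside the two partners stand N3-O1 with a bond order of 1.42, C6-N3 with a bond order of 2.08 and C8-C9 with a bond order of 2.59. C6-C8 has made 22% of its change in bond order, and O1-C9 has made 19% of its change in bond order. The two forming bonds have made 20% of their change in bond order on average, and the same structure has a synchronicity of 0.93 at the transition state. C6-C8 and O1-C9 are about equally far along at the transition state. The blind forecast that the transition state would be early holds: the transition state is early.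

As for the flow of charge, partner A has taken up 0.03 e of charge at the transition state, and partner B has given up 0.03 e of charge at the transition state. The frontier orbitals of the separate partners come next: the gap from the HOMO of partner A to the LUMO of partner B at B3LYP-D3(BJ)/def2-SVP, 8.2 eV, is larger than the gap from the HOMO of partner B to the LUMO of partner A at B3LYP-D3(BJ)/def2-SVP, 5.3 eV.

For the energies, unless something else is named, an energy here is a free energy (low modes after Grimme, 1 M) at ωB97M-V/def2-TZVP on geometries from B3LYP-D3(BJ)/def2-SVP in the gas phase and a barrier is counted from the complex of the two partners. Distortion is the first item on this side of the account: the electronic distortion energy of partner A at B3LYP-D3(BJ)/def2-SVP in the gas phase, 19.4 kcal/mol, is larger than that of partner B, 7.3 kcal/mol. Next comes an electronic interaction energy of -13.7 kcal/mol between the two distorted partners at the transition state at B3LYP-D3(BJ)/def2-SVP in the gas phase. Over the whole step the calculation has a reaction energy of -70.8 kcal/mol at ωB97M-V/def2-TZVP//B3LYP-D3(BJ)/def2-SVP in the gas phase, in free energy (low modes after Grimme, 1 M), between the minima at the two ends of the path. On the way to the barrier under discussion, one figure comes first: a 12.9 kcal/mol barrier at B3LYP-D3(BJ)/def2-SVP in the gas phase, in electronic energy, above the separated molecules. The barrier under discussion is a 22.3 kcal/mol barrier at ωB97M-V/def2-TZVP//B3LYP-D3(BJ)/def2-SVP in the gas phase, in free energy (low modes after Grimme, 1 M), above the complex of the two partners. The blind forecast of 21.0 kcal/mol for the barrier in free energy (low modes after Grimme, 1 M) above the complex of the two partners at ωB97M-V/def2-TZVP//B3LYP-D3(BJ)/def2-SVP in the gas phase lies 1.3 kcal/mol under the calculated value and counts as a hit.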